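Which bonds change in `CC(C)[CH:3](C(C)C)[S:8][S@:9](C)=[O:1]>>CC(C)[C:3](C(C)C)=[S:8].C[S:9][OH:1]`, which molecules stand on its two sides, and what does the calculation give for this step and for a further step of its class?

H3-O1 has to be made, while H3-C3 and S8-S9 have to be broken. The step drawn here, read from left to right, is a syn elimination of a thiosulfinate over five centres, giving a thiocarbonyl compound and a sulfenic acid.

The reactant, `CC(C)[CH:3]([S:8][S@:9](C)=[O:1])C(C)C`, is a thiosulfinate in which the atoms C3, S8, S9 and O1 are linked in a chain. Besides S8, C3 carries H3 and two isopropyl groups. S9 is drawn as a stereocentre and bears a methyl group, S8 and a doubly bonded O1. H3 passes from C3 to O1. The cut at S8-S9 separates the single reactant into two product molecules. One of them, `CC(C)[C:3](=[S:8])C(C)C`, is the thiocarbonyl compound, in which C3 is bonded to its two isopropyl groups and to S8, and C3-S8 rises to a double bond. The other, `C[S:9][OH:1]`, is the sulfenic acid, in which S9 bears the methyl group and O1, O1 bears the former H3, and S9-O1 drops to a single bond. S9 carries no stereo mark in this product.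

Both levels are run on one set of geometries, from B3LYP-D3(BJ)/def2-SVP; the energies are electronic, in the gas phase; a reaction energy is the difference between the separate, relaxed molecules of the two sides.

From M06-2X/def2-TZVP to ωB97M-V/def2-TZVP this step's reaction energy goes from 13.9 kcal/mol to 15.4 kcal/mol; that is a shift of +1.5 kcal/mol.

Within the class, over 83 counted steps, the same change of level shifts the reaction energy by +1.5 kcal/mol in the median, by +0.9 kcal/mol to +2.0 kcal/mol in eight of ten; this step is among those counted and lies inside that span.

As to a further step of the class, the reaction energy at ωB97M-V/def2-TZVP is estimated as the one at M06-2X/def2-TZVP plus 1.5 kcal/mol, with a margin of 0.6 kcal/mol, as far as that span reaches from the median; the margin is on the shift between the two levels alone, not on how accurate either level is.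

On this step 13.9 kcal/mol plus 1.5 kcal/mol gives 15.4 kcal/mol, which is the value computed at ωB97M-V/def2-TZVP to the tenth.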